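How high is the barrier of this step, and what exactly does "the barrier" mean?

Let us begin with the drawing, `FC(F)(F)c1cccc([C:3](=[CH2:8])/[CH:7]=[CH:1]\[CH:9]=[CH:2]/[CH3:6])c1>>FC(F)(F)c1cccc(/[C:3]([CH3:8])=[CH:7]/[CH:1]=[CH:9]\[CH:2]=[CH2:6])c1`. C6 is a methyl carbon on C2, at one end of the chain. C8 is a methylene end on C3, and C3 also carries the aryl ring with its trifluoromethyl group. Between C3 and C2 stand C7, C1 and C9.

The step drawn here, read from left to right, is a [1,7]-sigmatropic hydrogen shift.

So H6 leaves C6 and arrives at C8: the H6-C6 bond breaks and the H6-C8 bond forms. The drawn double bonds move along the chain. C3-C8 drops to a single bond, C7-C3 rises to a double bond, C1-C7 drops to a single bond, C9-C1 rises to a double bond, C2-C9 drops to a single bond, and C6-C2 rises to a double bond.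

What would one expect from the structures alone? The forecaster pictured the chain coiling into a helix, with H6 passing from one face to the other. It reasoned that the long chain would accommodate this geometry easily. The forecaster thought the aryl group a spectator to the bond changes. The forecaster judged that the remote trifluoromethyl group would neither help nor hurt much. On the energy of the two sides, the forecaster reasoned that the reactant was cross-conjugated at C3. It argued that the product would have the aryl ring linearly conjugated with a full triene. The forecaster concluded that the product should be the more stable side.

Now to the numbers, and first to the convention behind them. The level is ωB97M-V/def2-TZVP//B3LYP-D3(BJ)/def2-SVP in the gas phase and the energies are given in electronic energy, unless something else is named; a barrier is counted from the reactant at its lowest located minimum.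

The calculation finds a barrier of 26.5 kcal/mol in electronic energy above the reactant at its lowest located minimum at ωB97M-V/def2-TZVP//B3LYP-D3(BJ)/def2-SVP in the gas phase. The blind forecast of 24.0 kcal/mol for the barrier in electronic energy above the reactant at its lowest located minimum at ωB97M-V/def2-TZVP//B3LYP-D3(BJ)/def2-SVP in the gas phase was 2.5 kcal/mol too low.

The same saddle point has a second starting point, and from it the climb comes out as a barrier of 22.8 kcal/mol in electronic energy above the minimum at the reactant end of the path at ωB97M-V/def2-TZVP//B3LYP-D3(BJ)/def2-SVP in the gas phase.

Next, hold the geometries fixed and vary only the level. The barrier in electronic energy above the reactant at its lowest located minimum in the gas phase, always with the saddle point and the minima on both sides as optimised at B3LYP-D3(BJ)/def2-SVP, comes to 20.0 kcal/mol at B3LYP-D3(BJ)/def2-SVP, 24.2 kcal/mol at M06-2X/6-311+G(d,p), 24.2 kcal/mol at ωB97X-D/6-311+G(d,p) and 26.5 kcal/mol at ωB97M-V/def2-TZVP.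

The geometry's own level serves as the reference for two of these. Set against B3LYP-D3(BJ)/def2-SVP, M06-2X/6-311+G(d,p)//B3LYP-D3(BJ)/def2-SVP raises the barrier, counted from the reactant at its lowest located minimum, by 4.2 kcal/mol, both in electronic energy in the gas phase. Likewise, set against B3LYP-D3(BJ)/def2-SVP, ωB97X-D/6-311+G(d,p)//B3LYP-D3(BJ)/def2-SVP raises the barrier, counted from the reactant at its lowest located minimum, by 4.1 kcal/mol, both in electronic energy in the gas phase.

Last, where does the step lead? It leads to `C=C/C=C\C=C(/C)c1cccc(C(F)(F)F)c1`. The path closes with a reaction energy of -0.6 kcal/mol in electronic energy between the minima at the two ends of the path at ωB97M-V/def2-TZVP//B3LYP-D3(BJ)/def2-SVP in the gas phase. The step shows a reaction energy of -1.8 kcal/mol in electronic energy between the minima at the two ends of the path at B3LYP-D3(BJ)/def2-SVP in the gas phase. The calculation also gives a reaction energy of -2.2 kcal/mol in electronic energy between the separate, relaxed molecules of the two sides at ωB97M-V/def2-TZVP//B3LYP-D3(BJ)/def2-SVP in the gas phase. The blind forecast of -5.0 kcal/mol for the reaction energy in electronic energy between the separate, relaxed molecules of the two sides at ωB97M-V/def2-TZVP//B3LYP-D3(BJ)/def2-SVP in the gas phase was 2.8 kcal/mol too low.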